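`C/[CH:3]=[N+:6](/C)[O-:2].C1[CH:4]=[CH:8]1>>C[C@H:3]1[N:6](C)[O:2][C@H:8]2C[C@@H:4]12`

`C/[N+:6]([O-:2])=[CH:3]/c1ccc(F)cc1.C1[CH:4]=[CH:8]1>>C[N:6]1[O:2][C@H:8]2C[C@H:4]2[C@H:3]1c1ccc(F)cc1`

Each of the two reactions drawn here, read from left to right, is a 1,3-dipolar cycloaddition of a nitrone to an alkene.

The single change between the two drawings stands on C3 of the nitrone, an atom that gains a new bond: the methyl member carries a methyl group there, and the 4-fluorophenyl member carries a benzene ring with a fluorine atom at the ring position opposite its point of attachment. The rest of the two nitrones is identical. C3 also bears one hydrogen and is doubly bonded to N6; N6 carries the positive formal charge, a methyl group and O2, which bears the negative formal charge. The alkene in both members is cyclopropene, a three-membered ring in which C4 and C8 are doubly bonded and each joined to a methylene group. Two bonds form in each reaction: C3-C4 and O2-C8. None of the drawn bonds breaks. C3-N6 drops to a single bond, and C4-C8 drops to a single bond. Each product holds a five-membered ring of C3, N6, O2, C8 and C4, fused through C4-C8 to the retained three-membered ring; N6 is now a neutral nitrogen that keeps its methyl group.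

Electronic energy and the gas phase hold for every barrier here; which barrier is the lower is said only for gaps over 1.0 kcal/mol; both levels are asked on one set of geometries, optimised at B3LYP-D3(BJ)/def2-SVP; the zero of both barriers is the separated molecules. At B3LYP/def2-SVP one finds a barrier of 11.2 kcal/mol for the methyl member and of 13.1 kcal/mol for the 4-fluorophenyl member: the two lie 1.9 kcal/mol apart, and the methyl member has the lower barrier. At B3LYP-D3(BJ)/def2-SVP the calculation gives 4.3 kcal/mol for the methyl member and 4.4 kcal/mol for the 4-fluorophenyl member; at 0.1 kcal/mol apart the two are too close to call. Set against B3LYP/def2-SVP, B3LYP-D3(BJ)/def2-SVP moves the methyl member's barrier by -6.9 kcal/mol and the 4-fluorophenyl member's by -8.7 kcal/mol; the gap between the two, counted as the 4-fluorophenyl member's barrier less the methyl member's, changes from +1.9 kcal/mol to +0.1 kcal/mol, by 1.8 kcal/mol. Across 161 counted pairs of 208 reactions in this class, a gap moves by 0.6 kcal/mol in the median where a barrier moves by 8.5 kcal/mol (sizes alone), and by 1.1 kcal/mol or less in eight pairs of ten; among the 95 pairs with a called gap at B3LYP/def2-SVP the order is the same at B3LYP-D3(BJ)/def2-SVP for 84, the other way round for none and too close to call for 11; this pair is among those counted. Should a further pair of this class come up, the gap at B3LYP-D3(BJ)/def2-SVP is estimated as the gap at B3LYP/def2-SVP, plus or minus 1.1 kcal/mol in eight cases of ten; a single barrier is another matter: its median move, 8.5 kcal/mol, is at least twice the gap's, 0.6 kcal/mol; these numbers leave aside how near either level comes to the truth. Worked on this pair: a move of 1.8 kcal/mol, beyond the 1.1 kcal/mol that eight of ten keep; and the order that is called at B3LYP/def2-SVP cannot be called at B3LYP-D3(BJ)/def2-SVP.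

How often such an estimate holds was counted on some computed cases of the class; for further cases it may hold less often.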